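`Br[C:1](=[CH2:2])[CH:6]=[O:5].C1C[CH:4]=[CH:9]O1>>Br[C:1]1=[CH:6][O:5][C@H:9]2OCC[C@H:4]2[CH2:2]1`

`CC[C:1](=[CH2:2])[CH:6]=[O:5].C1C[CH:4]=[CH:9]O1>>CC[C:1]1=[CH:6][O:5][C@H:9]2OCC[C@H:4]2[CH2:2]1`

The two reactions drawn here belong to one class: read from left to right, each is a hetero-Diels-Alder reaction of a heterodiene with an alkene.

The single change between the two structures stands on C1: the bromo member has a bromine atom there, the ethyl member an ethyl group. In each member the open-chain molecule is propenal with that group on the carbon next to the aldehyde carbon. Its heterodiene runs O5, C6, C1, C2: C6 is the aldehyde carbon, O5 the carbonyl oxygen and C2 the terminal methylene carbon. The partner in both members is the same alkene, a dihydrofuran: a ring of five atoms with one oxygen and a double bond between C4 and C9, where C9 is bonded to the ring oxygen. Two bonds form: C2-C4 joins the methylene end to the alkene, and O5-C9 joins the carbonyl oxygen to the alkene's other carbon. No bond breaks outright. C6-O5, C2-C1 and C4-C9 each drop to a single bond, and C1-C6 rises to a double bond. C1 forms no new bond itself; it sits next to C2, which forms one. Each product has a new ring of six atoms, O5, C6, C1, C2, C4 and C9, fused to the dihydrofuran's ring along C4-C9. The double bond of that new ring joins C1 and C6, and the bromine atom or the ethyl group stays on C1.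

For either member a barrier is the height above the separated molecules; which barrier is the lower is said only for gaps over 1.0 kcal/mol; each structure is the one optimised in the gas phase, with the solvent model added by a single-point calculation; electronic energy and the level B3LYP-D3(BJ)/def2-SVP apply to every barrier here.

For the bromo member the barrier in the gas phase is 6.2 kcal/mol, for the ethyl member it is 13.8 kcal/mol: the bromo member has the lower barrier, by 7.6 kcal/mol.

The bromo member comes to a barrier of 6.5 kcal/mol in a conductor-like polarizable continuum model of toluene, the ethyl member to one of 13.5 kcal/mol; between the two lies a gap of 7.0 kcal/mol, the bromo member being the lower.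

From the gas phase to the conductor-like model of toluene the bromo member's barrier moves by +0.3 kcal/mol and the ethyl member's by -0.3 kcal/mol; with its sign, as the ethyl member's barrier less the bromo member's, the gap reads +7.6 kcal/mol and then +7.0 kcal/mol: a move of 0.6 kcal/mol.

Over 110 counted pairs, made of 138 reactions of this class, the median size of a barrier's move is 0.5 kcal/mol, that of a gap's move 0.2 kcal/mol; 0.6 kcal/mol or less is the move of eight gaps in ten; where the gap is called in the gas phase, in 65 pairs, the order holds in the conductor-like model of toluene in 63, turns in none and is too close to call in 2; this pair is among those counted.

Turning to a further pair of the class, the gap in the conductor-like model of toluene is usually found within 0.6 kcal/mol of the gap in the gas phase; the barriers themselves move at least twice as far: 0.5 kcal/mol in the median against 0.2 kcal/mol; the 0.6 kcal/mol comes from the spread of the gaps' moves and says nothing of the error of the continuum model.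

This pair's own move of the gap, 0.6 kcal/mol, lies within the 0.6 kcal/mol that covers eight cases of ten; the bromo member has the lower barrier in the gas phase and in the conductor-like model of toluene alike: the order holds.

How often such an estimate holds was counted on some computed cases of the class; for further cases it may hold less often.

On the same geometries the more reliable ωB97M-V/def2-TZVP gives gas-phase barriers of 14.2 kcal/mol for the bromo member and 21.2 kcal/mol for the ethyl member.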